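What does it cost this molecule to carry one hydrogen atom from a methyl group across to the nitrile carbon? The step as drawn is `CCOC(=O)/[C:3](=[CH:8]/[N-:10][N+:2]#[C:4]C)[CH3:1]>>CCOC(=O)[C:3](/[CH:8]=[N:10]\[N:2]=[CH:4]\C)=[CH2:1]`. The step drawn here, read from left to right, is a [1,6] shift of hydrogen from a methyl group, cis to the dipole on the far carbon of the vinyl group, to the nitrile carbon of an N-vinyl nitrile imine, giving an azine. This shift is one of two rival steps of this nitrile imine, and this calculation does not show it to beat the other, ring closure to a 4H-pyrazole.

Which bonds have to change? H1 sits on C1, the methyl carbon attached to C3, and it has to reach C4, the carbon triply bonded to N2. So H1-C1 breaks and H1-C4 forms: one bond of each kind. The atoms between them are rewritten as well. C1-C3 rises to a double bond, C3-C8 drops to a single bond, C8-N10 rises to a double bond, and N2-C4 goes from triple to double. The formal charges of the reactant, minus on N10 and plus on N2, are gone in the drawn product. The ester group stands on C3, and C4 carries a methyl group of its own.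

How long are the two bonds to H1 at the saddle point? The optimised structure has lengths of 1.36 Å for H1-C4 and 1.35 Å for H1-C1 at the transition state. For scale, the two ends of the path carry an H1-C1 distance of 1.10 Å at the reactant end of the path and an H1-C4 distance of 1.10 Å at the product end of the path.

Lengths are one measure and bond orders another. The bond orders are of Wiberg's kind, in the IAO basis and the charges are IAO charges, at B3LYP-D3(BJ)/def2-SVP. How far has each bond to H1 come? The migrating hydrogen is held by an H1-C4 bond order of 0.44 at the transition state and an H1-C1 bond order of 0.48. H1-C4 stands at 47% of its change in bond order, and H1-C1 stands at 50% of its change in bond order. At the transition state, H1-C1 and H1-C4 are about equally far along. Where does this point lie between reactant and product? The saddle point is central, and the path runs in one stage.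

What has the chain between C1 and C4 done by then? The calculation finds a C1-C3 bond order of 1.27 at the transition state and a C3-C8 bond order of 1.40. The chain also carries a C8-N10 bond order of 1.40 and an N2-C4 bond order of 1.99.

Does H1 pick up charge as it crosses? The computed charges put a charge of 0.12 e on H1 at the reactant end of the path beside a charge of 0.12 e on H1 at the transition state. The carbon it leaves, C1, has a charge of -0.40 e on C1 at the reactant end of the path beside a charge of -0.32 e on C1 at the transition state. The carbon it reaches, C4, has a charge of 0.08 e on C4 at the reactant end of the path beside a charge of 0.05 e on C4 at the transition state.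

Now the energies. The setting, unless another is named: electronic energy, ωB97M-V/def2-TZVP//B3LYP-D3(BJ)/def2-SVP, the gas phase, with a barrier measured from the reactant at its lowest located minimum. How high is the climb to this saddle point? In the calculation, level after level on the same structures (the saddle point and the minima on both sides, from B3LYP-D3(BJ)/def2-SVP), the barrier in electronic energy above the reactant at its lowest located minimum in the gas phase reads 26.4 kcal/mol at B3LYP-D3(BJ)/def2-SVP, 26.5 kcal/mol at B3LYP-D3(BJ)/def2-TZVP, 28.8 kcal/mol at M06-2X/6-31G(d), 27.0 kcal/mol at ωB97X-D/6-311+G(d,p) and 28.1 kcal/mol at ωB97M-V/def2-TZVP. And with a continuum medium around the molecule? Computed that way, the barrier, counted from the reactant at its lowest located minimum, rises by 1.7 kcal/mol on the way from the gas phase into the SMD (solvation model based on density) continuum model of acetonitrile, at B3LYP-D3(BJ)/def2-SVP, in electronic energy.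

Where does the step end? The calculation closes it with a reaction energy of -18.5 kcal/mol at ωB97M-V/def2-TZVP//B3LYP-D3(BJ)/def2-SVP in the gas phase, in electronic energy, between the reactant and the product, each at its lowest located minimum.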